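What sits at the reacting atoms? The ketene `C[CH:8]=[C:6]=O` carries a methyl group and a hydrogen on C8, which is doubly bonded to the carbonyl carbon C6. The ketene `O=[C:1]=[CH:5]Cl` carries a chlorine atom and a hydrogen on C5, which is doubly bonded to the carbonyl carbon C1. As one line, the reaction is `C[CH:8]=[C:6]=O.O=[C:1]=[CH:5]Cl>>C[C@H:8]1[C:6](=O)[C@H:5](Cl)[C:1]1=O`.

The step drawn here, read from left to right, is a [2+2] cycloaddition of two ketenes to a cyclobutane-1,3-dione.

Which bonds change? Two bonds form: C8-C1 forms, joining the methyl-bearing carbon to a carbonyl carbon, and C6-C5 forms, joining the other carbonyl carbon to the chlorine-bearing carbon. C8-C6 drops to a single bond, and C5-C1 drops to a single bond.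

What does the product look like? The product `C[C@H:8]1[C:6](=O)[C@H:5](Cl)[C:1]1=O` is a four-membered ring in which C6 and C1 are the ketone carbons, set opposite each other; C8 and C5 are its two stereocentres, as drawn.

The barriers told here are electronic energies, all at B3LYP-D3(BJ)/def2-SVP; as its zero a barrier has the separated molecules; every structure stays as optimised in the gas phase; a solvent model changes the energy alone.

This step's barrier is 7.8 kcal/mol in the gas phase and 3.5 kcal/mol in a conductor-like polarizable continuum model of toluene, and the shift is -4.3 kcal/mol.

With 51 steps of this class counted, this change of medium moves the barrier by -2.5 kcal/mol in the median; -3.5 kcal/mol to -1.7 kcal/mol covers eight of ten steps; this step is not one of the counted; it lies below that span.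

If a further step of this class is in question, take 2.5 kcal/mol off the value in the gas phase, and the result estimates that step's barrier in the conductor-like model of toluene, the margin being 1.0 kcal/mol, the farthest that the span runs from its median; the margin speaks of the shift alone and leaves open whether the continuum model is right.

Worked through for this step, 7.8 kcal/mol less 2.5 kcal/mol equals 5.3 kcal/mol; computed in the conductor-like model of toluene, the barrier is 3.5 kcal/mol, so that 1.8 kcal/mol lies between the two, outside the margin; without the 2.5 kcal/mol of the rule the gap is 4.3 kcal/mol.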